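As drawn, the reactant `C[C@H:3]([OH:2])[N:4](C)[NH2:8]` has a carbon atom, C3, joined directly to a nitrogen atom, N4. C3 bears a methyl group, a hydrogen atom and the hydroxyl oxygen O2. N4 bears a methyl group and the amino nitrogen N8. In the product `C[C@@H:3]([NH2:8])[N:4](C)[OH:2]` the two heteroatom groups have changed places: the amino group stands on C3 and the hydroxyl group on N4. The labelled reaction is `C[N:4]([NH2:8])[C@H:3](C)[OH:2]>>C[N:4]([OH:2])[C@@H:3](C)[NH2:8]`. Two bonds break, C3-O2 and N4-N8, and two bonds form, C3-N8 and N4-O2. The link between C3 and N4 is drawn single on both sides and appears on neither list. At the transition state the reacting atoms form a ring of four atoms.

From the structures alone a forecaster set out what one would expect. The forecaster reasoned that a double migration across a single bond should be costly, since two sigma bonds would have to be largely broken before the new ones are well formed. It reasoned further that the lone pair on N4 could push electron density toward C3 as the carbon-oxygen bond stretches, and that this should ease the departure of the hydroxyl group. The forecaster thought the nitrogen-nitrogen bond weak and readily loosened, and it expected the methyl groups to help with developing positive character. With these mitigating features counted in, the forecaster expected a correspondingly reduced barrier. On timing, the forecaster expected C3-O2 to change before N4-N8, because the lone pair on N4 should assist the carbon-oxygen bond directly. The transition state should lie midway, in the forecaster's view, with both old bonds stretched and both new ones partly formed. It also expected a single continuous descent to the product, where no hidden intermediate would interrupt the path.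

Two conventions are needed for what follows. For the energies, the level is B3LYP-D3(BJ)/def2-SVP in the gas phase and the energies are given in electronic energy, unless something else is named; a barrier is counted from the minimum at the reactant end of the path. For the bonds, by bond order is meant the Wiberg bond order in the IAO basis.

The path is followed from the reactant end. On the way up, the thing to look at is the four-atom ring and the state of each of its changing bonds: at 24% of the stretch of the path in which the bonds change the electronic energy at B3LYP-D3(BJ)/def2-SVP in the gas phase is 72.2 kcal/mol above the minimum at the reactant end of the path, with C3-N8 at 1.92 Å (bond order 0.21), N4-O2 at 2.23 Å (0.05), C3-O2 at 1.85 Å (0.64), N4-N8 at 1.68 Å (0.87).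

How high is the top? The path's own maximum corresponds to a barrier in electronic energy above the minimum at the reactant end of the path at B3LYP-D3(BJ)/def2-SVP in the gas phase that comes to 95.5 kcal/mol. A single-point evaluation on the same geometries yields a barrier in electronic energy above the minimum at the reactant end of the path at ωB97M-V/def2-TZVP//B3LYP-D3(BJ)/def2-SVP in the gas phase that comes to 96.3 kcal/mol. On the height, the blind forecast of 45.0 kcal/mol for the barrier in electronic energy above the minimum at the reactant end of the path at B3LYP-D3(BJ)/def2-SVP in the gas phase came out 50.5 kcal/mol too low.

Where along the bond changes does this maximum lie? The transition state lies at 48% of the stretch of the path in which the bonds change. The blind forecast that the transition state would be central holds: judged by how far the bond changes have come, the transition state is central.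

Beyond the top, the same four bonds are worth inspecting again on the product side, with attention to the contacts of O2 and N8 with their new partners: at 77% of the stretch of the path in which the bonds change the electronic energy at B3LYP-D3(BJ)/def2-SVP in the gas phase is 69.4 kcal/mol above the minimum at the reactant end of the path, with C3-N8 at 1.52 Å (bond order 0.91), N4-O2 at 1.95 Å (0.65), C3-O2 at 2.24 Å (0.03), N4-N8 at 2.00 Å (0.23).

What remains is the sequence of the bond changes. For the two bonds to oxygen the calculation is definite: along the path C3-O2 changes before N4-O2. Regarding the pair of breaking bonds, the blind forecast that C3-O2 would change before N4-N8 along the path has the numbers leaning in its favour: they put C3-O2 ahead, though not by enough on every measure for a firm call. Finally, the profile as a whole: the forecast that the path would run in one stage holds: the path runs in one stage.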